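How high is the barrier of this step, and what margin do I keep on a further step of the class?

Let us start from the drawing: `COC(=O)c1ccc(-[c:9]2[n:7][n:8][cH:5][n:2][n:4]2)cc1.[CH:1]#[CH:11]>>COC(=O)c1ccc([C@:9]23[N:7]=[N:8][C@H:5]([N:2]=[N:4]2)[CH:11]=[CH:1]3)cc1`.

As drawn, from left to right, this step is a Diels-Alder reaction of an azine with an alkyne.

In `COC(=O)c1ccc(-[c:9]2[n:7][n:8][cH:5][n:2][n:4]2)cc1` the ring is six-membered and runs C9, N7, N8, C5, N2, N4, with four nitrogens and two carbons. The reacting atoms in it are the two carbons, which stand opposite each other across the ring. C9 carries a benzene ring, and that benzene ring holds a methyl ester group at the position opposite C9. C5 carries one hydrogen. Each of these two carbons has two ring nitrogens as neighbours: N7 and N4 beside C9, N8 and N2 beside C5. The partner, `[CH:1]#[CH:11]`, is acetylene, with the triple bond C1-C11 and one hydrogen on each carbon.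

Two bonds form: C9-C1 at one end of the acetylene and C5-C11 at the other. C1-C11 goes from triple to double as drawn. In the ring, C9-N7, C9-N4, N8-C5 and N2-C5 each drop to a single bond, and N7-N8 and N4-N2 each rise to a double bond. What is new in `COC(=O)c1ccc([C@:9]23[CH:1]=[CH:11][C@H:5]([N:8]=[N:7]2)[N:2]=[N:4]3)cc1` is a two-carbon bridge between C9 and C5, and each of those carbons now bears four single bonds: C9 to its benzene ring, N7, N4 and C1, and C5 to its hydrogen, N8, N2 and C11.

Both barriers count from the separated molecules, at B3LYP-D3(BJ)/def2-SVP, with geometries and harmonic frequencies of that level, as ideal gases at 298.15 K and 1 atm each; in this class two molecules meet at the saddle point. A Gibbs free energy of activation adds to the electronic barrier the changes in zero-point energy, thermal enthalpy and, times minus the temperature, entropy. This step's correction, +11.8 kcal/mol, is the barrier in free energy, 25.8 kcal/mol, less the electronic barrier, 14.0 kcal/mol. The entropy term alone comes to +11.8 kcal/mol: at the saddle point two molecules move as one unit, and free motion has turned into vibration. A median correction of +14.5 kcal/mol comes from 182 counted steps of the class; the range +12.5 kcal/mol to +16.4 kcal/mol covers four of five; the step told here lies under that range. For a further step of the class: its electronic barrier plus 14.5 kcal/mol, margin 2.0 kcal/mol: enough in at least four of five counted steps. Here: 28.5 kcal/mol by the sum, 25.8 kcal/mol by the calculation: 2.7 kcal/mol apart, outside the margin.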